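Nothing is taken on trust here, so the drawing comes before any number: `CC[CH:4]=[N+:9]=[N-:8].C[C:7]#[C:3]c1ccoc1>>CC[C@@H:4]1[N:9]=[N:8][C:3](c2ccoc2)=[C:7]1C`. C4 of the diazo compound carries an ethyl group and one hydrogen, and it is bonded to N9, which in turn is bonded to the terminal N8. On the alkyne, C7 carries a methyl group and C3 carries a furan ring. The new bonds are C4-C7 and N8-C3, and they close a ring of five atoms: C4, N9, N8, C3 and C7. In the product C4-N9 drops to a single bond and C7-C3 drops to a double bond.

As drawn, from left to right, this step is a 1,3-dipolar cycloaddition of a diazo compound to an alkyne.

What, then, is meant by the barrier of this step? Which kind of energy is quoted, and counted from where? How far does the figure move from one kind of energy to the next? None of these can be answered until the convention is pinned down: the level is ωB97M-V/def2-TZVP//B3LYP-D3(BJ)/def2-SVP in the gas phase, the energies are given in electronic energy and a barrier is counted from the complex of the two partners, unless something else is named.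

On that footing the saddle point carries a 21.1 kcal/mol barrier in electronic energy above the complex of the two partners at ωB97M-V/def2-TZVP//B3LYP-D3(BJ)/def2-SVP in the gas phase.

What has to be known next is what the vibrations of the nuclei do to that figure. With zero-point energy the calculation has a 21.7 kcal/mol barrier in electronic energy with zero-point energy above the complex of the two partners at ωB97M-V/def2-TZVP//B3LYP-D3(BJ)/def2-SVP in the gas phase. The barrier, counted from the complex of the two partners, moves by 0.6 kcal/mol when electronic energy with zero-point energy takes the place of electronic energy at B3LYP-D3(BJ)/def2-SVP in the gas phase: the two values count as about the same.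

The next quantity to ask about is the heat taken up at constant pressure on passing to the saddle point.

For this step it comes out as a 20.4 kcal/mol barrier in enthalpy above the complex of the two partners at ωB97M-V/def2-TZVP//B3LYP-D3(BJ)/def2-SVP in the gas phase. The barrier, counted from the complex of the two partners, moves by 0.7 kcal/mol when enthalpy takes the place of electronic energy at B3LYP-D3(BJ)/def2-SVP in the gas phase: the two values count as about the same.

And the free energy? Here the saddle point carries a 25.0 kcal/mol barrier in free energy (harmonic, 1 atm) above the complex of the two partners at ωB97M-V/def2-TZVP//B3LYP-D3(BJ)/def2-SVP in the gas phase. The barrier, counted from the complex of the two partners, rises by 3.9 kcal/mol when free energy (harmonic, 1 atm) takes the place of electronic energy at B3LYP-D3(BJ)/def2-SVP in the gas phase.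

Does that figure depend on how the low modes are handled? The treatment after Grimme yields a 23.4 kcal/mol barrier in free energy (low modes after Grimme, 1 atm) above the complex of the two partners at ωB97M-V/def2-TZVP//B3LYP-D3(BJ)/def2-SVP in the gas phase. The barrier, counted from the complex of the two partners, rises by 2.3 kcal/mol when free energy (low modes after Grimme, 1 atm) takes the place of electronic energy at B3LYP-D3(BJ)/def2-SVP in the gas phase.

One choice remains, the standard state. Does it move the figure? The harmonic treatment at the other standard state comes to a 25.0 kcal/mol barrier in free energy (harmonic, 1 M) above the complex of the two partners at ωB97M-V/def2-TZVP//B3LYP-D3(BJ)/def2-SVP in the gas phase. The treatment after Grimme at that standard state comes to a 23.4 kcal/mol barrier in free energy (low modes after Grimme, 1 M) above the complex of the two partners at ωB97M-V/def2-TZVP//B3LYP-D3(BJ)/def2-SVP in the gas phase.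

Where does the step lead?

The path ends with a -54.1 kcal/mol reaction energy in electronic energy between the minima at the two ends of the path at ωB97M-V/def2-TZVP//B3LYP-D3(BJ)/def2-SVP in the gas phase.

The geometry method gives a -49.9 kcal/mol reaction energy in electronic energy between the minima at the two ends of the path at B3LYP-D3(BJ)/def2-SVP in the gas phase.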